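`CC(C)(c1ccc(Cl)cc1)[S@H+:4][SiH2-:9]`

What sits at the reacting atoms? S4 carries a positive formal charge and three substituents: H4, Si9 and a tertiary carbon. That carbon bears two methyl groups and a para-chlorophenyl ring, with the chlorine opposite the point of attachment. Si9 carries a negative formal charge and, beside S4, two hydrogens of its own.

What kind of molecule is this? It is a single neutral molecule, with formal charges of opposite sign on two neighbouring atoms. H4 is the one hydrogen on sulfur.

The labelled reaction is `CC(C)(c1ccc(Cl)cc1)[S@H+:4][SiH2-:9]>>CC(C)(c1ccc(Cl)cc1)[S:4][SiH3:9]`.

As drawn, from left to right, this step is a shift of a hydrogen from sulfur to silicon in the Lewis adduct of a silylene with a single thiol molecule, the second half of the insertion into the S-H bond, computed in the gas phase.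

Which bonds change, and between which atoms? The S4-H4 bond breaks, and the Si9-H4 bond forms.

What is new in the product? The product `CC(C)([S:4][SiH3:9])c1ccc(Cl)cc1` has the new Si9-H4 bond. Si9 now bears three hydrogens and S4, with two substituents, the tertiary carbon and Si9, and neither atom carries a formal charge.

Gas phase, electronic energies, barriers from the reactant at its lowest located minimum; the geometries come from B3LYP-D3(BJ)/def2-SVP.

This step's barrier reads 17.7 kcal/mol at B3LYP-D3(BJ)/def2-SVP and 20.6 kcal/mol at ωB97M-V/def2-TZVP, a move by +2.9 kcal/mol. The median move among 141 steps of its class computed alike is +3.7 kcal/mol; eight of ten of those steps lie between +2.9 kcal/mol and +4.8 kcal/mol: this step lies at the lower edge of that span. The ωB97M-V/def2-TZVP barrier of a next step computed alike is estimated from its B3LYP-D3(BJ)/def2-SVP barrier by adding the class's median, and 1.1 kcal/mol is the allowance: it held in eight of ten or more of these steps. If nothing is added, this step's barrier at B3LYP-D3(BJ)/def2-SVP is 2.9 kcal/mol off the one at ωB97M-V/def2-TZVP; the sum comes to 21.4 kcal/mol with the median, 0.8 kcal/mol away: within the allowance. This step is one of the 141 steps counted.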